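At the reactant end of the path, every bond is still as drawn in the two starting molecules, `C/[N:6]=[N+:4](\C)[N-:9]C` and `C[CH:8]=[CH2:3]`. The step to read is `C/[N:6]=[N+:4](\C)[N-:9]C.C[CH:8]=[CH2:3]>>C[N:6]1[N:4](C)[N:9](C)[C@H:8](C)[CH2:3]1`. The step drawn here, read from left to right, is a 1,3-dipolar cycloaddition of an azimine to an alkene.

Take the azimine first. It is a chain of three nitrogens, N6, N4 and N9, and each of the three carries a methyl group. N4, in the middle, has the formal plus charge, N9 has the formal minus charge, and N6-N4 is drawn as a double bond. On the alkene, C3 is the methylene end and C8 is the carbon with the methyl group, and the two are joined by a double bond. At this end of the path, neither alkene carbon is bonded to a nitrogen.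

Now the product, `C[C@@H:8]1[CH2:3][N:6](C)[N:4](C)[N:9]1C`. It has a ring of five atoms, running N6, N4, N9, C8, C3 and back to N6, and it has no formal charges. C3 is bonded to N6 and C8 to N9, so the carbon with the methyl group is the ring neighbour of N9. Two bonds have to form: N6-C3 forms and N9-C8 forms. C3-C8 drops to a single bond, and N6-N4 drops to a single bond. The transition state in the calculation is the exo one.

Anyone planning to make this ring wants to know the height of the climb and where the ring ends up in energy. The charges are IAO charges and the bond orders are of Wiberg's kind, in the IAO basis. Energies are given in electronic energy at B3LYP-D3(BJ)/def2-SVP in the gas phase, unless something else is named, and a barrier is counted from the complex of the two partners.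

The pairs of atoms to watch are N6 with C3 and N9 with C8. 3% into the stretch of the path in which the bonds change, the electronic energy at B3LYP-D3(BJ)/def2-SVP in the gas phase stands at 8.8 kcal/mol above the complex of the two partners; N6-C3 is 2.60 Å long (bond order 0.06), N9-C8 is 2.71 Å long (0.05).

How high is the barrier on this path? The calculation gives a barrier of 22.8 kcal/mol in electronic energy above the complex of the two partners at B3LYP-D3(BJ)/def2-SVP in the gas phase. Beside it stands a barrier of 25.6 kcal/mol in electronic energy above the complex of the two partners at ωB97M-V/def2-TZVP//B3LYP-D3(BJ)/def2-SVP in the gas phase.

Where does the transition state lie? The transition state comes at 50% of the stretch of the path in which the bonds change. Judged by how far the bond changes have come, the transition state is central. At the transition state, N6-C3 and N9-C8 are about equally far along. The path has a single stage.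

Past the transition state, look again at N6-C3 and N9-C8. 98% into the stretch of the path in which the bonds change, the electronic energy at B3LYP-D3(BJ)/def2-SVP in the gas phase stands at 12.1 kcal/mol below the complex of the two partners; N6-C3 is 1.55 Å long (bond order 0.95), N9-C8 is 1.64 Å long (0.90). At 98% of that stretch the path is not yet at its end: the energy there lies 8.3 kcal/mol above the minimum at the product end of the path. The step has a reaction energy in electronic energy between the minima at the two ends of the path at B3LYP-D3(BJ)/def2-SVP in the gas phase that comes to -20.4 kcal/mol.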